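Start with what is on the carbons. The ketene `C[C:4](=[C:5]=O)C(C)C` carries a methyl and an isopropyl group on C4, and its neighbour C5 holds the ketene oxygen. The aldehyde `CC[CH:6]=[O:3]` has an ethyl group and a hydrogen on C6, which is double-bonded to O3. Two bonds form, C4-C6 and C5-O3, while C4-C5 drops to a single bond and C6-O3 drops to a single bond. The product `CC[C@@H:6]1[O:3][C:5](=O)[C@@:4]1(C)C(C)C` is a lactone built on a four-membered ring. C4 ends up as a quaternary carbon, with the methyl, the isopropyl, C5 and C6 around it.

The forecaster assumed a plain aldehyde with no catalyst would be a weak electrophile. It reasoned that the ketene end at C4 would be only a mild nucleophile. It expected both new bonds to be costly to make. It thought no catalyst or solvent would stabilise the charge that builds along the path. From these points the forecaster inferred its figure for the barrier. For the energy of the whole step, the forecaster reasoned that two pi bonds would be traded for two sigma bonds. It expected that trade to release energy, but it thought the four-membered ring and the quaternary carbon would give part of that back.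

One convention for all that comes next: unless something else is named, an energy here is an electronic energy at ωB97M-V/def2-TZVP on geometries from B3LYP-D3(BJ)/def2-SVP in the gas phase, and a barrier is counted from the separated molecules. For the ring closure itself, the calculation finds a barrier in electronic energy above the separated molecules at ωB97M-V/def2-TZVP//B3LYP-D3(BJ)/def2-SVP in the gas phase that comes to 25.2 kcal/mol. The blind forecast of 30.0 kcal/mol for the barrier in electronic energy above the separated molecules at ωB97M-V/def2-TZVP//B3LYP-D3(BJ)/def2-SVP in the gas phase came out 4.8 kcal/mol too high.

Now the step from one side to the other, where the calculation has a reaction energy of -35.6 kcal/mol in electronic energy between the separate, relaxed molecules of the two sides at ωB97M-V/def2-TZVP//B3LYP-D3(BJ)/def2-SVP in the gas phase. The blind forecast of -18.0 kcal/mol for the reaction energy in electronic energy between the separate, relaxed molecules of the two sides at ωB97M-V/def2-TZVP//B3LYP-D3(BJ)/def2-SVP in the gas phase came out 17.6 kcal/mol too high.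

A synthetic chemist soon asks which barrier is meant, so I go through the kinds of energy in turn. Zero-point energy comes first, and the step shows a barrier in electronic energy with zero-point energy above the separated molecules at ωB97M-V/def2-TZVP//B3LYP-D3(BJ)/def2-SVP in the gas phase that comes to 26.9 kcal/mol. The enthalpy of activation is the heat that must go in at constant pressure to take the separated molecules to the saddle point. Here the step has a barrier in enthalpy above the separated molecules at ωB97M-V/def2-TZVP//B3LYP-D3(BJ)/def2-SVP in the gas phase that comes to 26.0 kcal/mol. Free energy is next, with a barrier in free energy (harmonic, 1 atm) above the separated molecules at ωB97M-V/def2-TZVP//B3LYP-D3(BJ)/def2-SVP in the gas phase that comes to 40.3 kcal/mol. Treating the low modes after Grimme gives a barrier in free energy (low modes after Grimme, 1 atm) above the separated molecules at ωB97M-V/def2-TZVP//B3LYP-D3(BJ)/def2-SVP in the gas phase that comes to 40.7 kcal/mol. Switching the standard state, the harmonic figure becomes a barrier in free energy (harmonic, 1 M) above the separated molecules at ωB97M-V/def2-TZVP//B3LYP-D3(BJ)/def2-SVP in the gas phase that comes to 38.4 kcal/mol. The low-mode treatment on that footing gives a barrier in free energy (low modes after Grimme, 1 M) above the separated molecules at ωB97M-V/def2-TZVP//B3LYP-D3(BJ)/def2-SVP in the gas phase that comes to 38.8 kcal/mol.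

Then comes the method, with the structures left alone: the barrier in electronic energy above the separated molecules in the gas phase, always with the saddle point and the minima on both sides as optimised at B3LYP-D3(BJ)/def2-SVP, comes to 21.7 kcal/mol at B3LYP-D3(BJ)/def2-SVP, 28.2 kcal/mol at B3LYP/6-31G(d), 24.9 kcal/mol at B3LYP-D3(BJ)/def2-TZVP, 27.3 kcal/mol at ωB97X-D/def2-TZVP and 25.2 kcal/mol at ωB97M-V/def2-TZVP. Taken one at a time against the level that made the geometries, going from B3LYP-D3(BJ)/def2-SVP to B3LYP-D3(BJ)/def2-TZVP//B3LYP-D3(BJ)/def2-SVP, in electronic energy in the gas phase, raises the barrier, counted from the separated molecules, by 3.2 kcal/mol. In the same comparison, going from B3LYP-D3(BJ)/def2-SVP to ωB97X-D/def2-TZVP//B3LYP-D3(BJ)/def2-SVP, in electronic energy in the gas phase, raises the barrier, counted from the separated molecules, by 5.6 kcal/mol. Going from B3LYP-D3(BJ)/def2-SVP to B3LYP/6-31G(d)//B3LYP-D3(BJ)/def2-SVP, in electronic energy in the gas phase, raises the barrier, counted from the separated molecules, by 6.5 kcal/mol.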